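Question: how is the barrier of the step `C[C:3](=O)[OH:4].[H]/N=[CH:8]/N>>[H]/N=[C:8](/N)[C:3](C)=O.[OH2:4]` corrected, and what margin goes with a further step of its class?

The ring of atoms in which the bonds change is made up of the four atoms C3, O4, H8 and C8 at the saddle point. The class of this step gathers steps that start from two molecules, drawn from a public data set and recomputed at one level, in each of which, as here, a carbon-carbon bond forms, a hydrogen-oxygen bond forms, a carbon-hydrogen bond breaks and a carbon-oxygen bond breaks. The sorting looks at the changing bonds and at which of them share an atom, at nothing beyond in the molecules; the members hold up to 10 non-hydrogen atoms.

One reactant is acetic acid, `C[C:3](=O)[OH:4]`. C3 is its carboxyl carbon and bears a methyl group, a doubly bonded oxygen and the hydroxyl oxygen O4, which carries one hydrogen of its own. The other reactant is formamidine, `[H]/N=[CH:8]/N`. C8 is its central carbon and bears H8, an imine nitrogen with one hydrogen on it, and an amino group. C3-O4 breaks, and the acid loses its hydroxyl oxygen from the carboxyl carbon. C8-H8 breaks, and the amidine carbon loses its one hydrogen. C3-C8 forms as the new bond between the two carbons, and O4-H8 forms as the new bond on the oxygen. In `[H]/N=[C:8](/N)[C:3](C)=O`, C8 now bears C3, the imine nitrogen and the amino group, while C3 bears C8, the methyl group and the doubly bonded oxygen. The second product is `[OH2:4]`, where O4 now bears two hydrogens, the former H8 among them.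

Measured from the separated molecules, the two barriers share one level, B3LYP-D3(BJ)/def2-SVP, which also gave geometries and harmonic frequencies; each gas counts as ideal, 1 atm, 298.15 K; in this class two molecules meet at the saddle point. To the electronic barrier are added the changes in zero-point energy and thermal enthalpy and the entropy term, which is minus the temperature times the change in entropy. A correction of +9.5 kcal/mol leads from this step's barrier of 68.6 kcal/mol in electronic energy to 78.1 kcal/mol in free energy. The entropy term alone comes to +12.6 kcal/mol: at the saddle point two molecules move as one unit, and free motion has turned into vibration. Four in five of 71 counted steps of the class show a correction from +6.4 kcal/mol to +9.4 kcal/mol, median +8.2 kcal/mol; this step's correction lies over that range. The rule to carry over: electronic barrier plus 8.2 kcal/mol gives the barrier in free energy, within 1.8 kcal/mol for at least four in five counted steps. The rule's answer for this step is 76.8 kcal/mol, the calculated barrier 78.1 kcal/mol; they part by 1.3 kcal/mol: inside the margin; the margin is the greater distance from the median to an end of the range, so a step past the end nearer the median may still fall inside it.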